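`COC(=O)[N-:2][N+:9](C)=[CH2:6].O=C(C(F)(F)F)[CH:5]=[CH2:1]`

Notes to self on one step: read the drawing, then walk the path.

Start with the atoms that react. N2 carries the formal negative charge and the methoxycarbonyl group. N9, its neighbour, carries the formal positive charge and a methyl group, and it is joined by a double bond to C6, a methylene end with two hydrogens. In the other partner C1 is a methylene end too, double-bonded to C5. C5 has one hydrogen and carries the trifluoroacetyl group, whose carbonyl carbon is bonded straight to C5. The carbon next to that carbonyl carries three fluorines.

The step as drawn is `COC(=O)[N-:2][N+:9](C)=[CH2:6].O=C(C(F)(F)F)[CH:5]=[CH2:1]>>COC(=O)[N:2]1[N:9](C)[CH2:6][CH2:1][C@@H:5]1C(=O)C(F)(F)F`.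

As drawn, from left to right, this step is a 1,3-dipolar cycloaddition of an azomethine imine to an alkene.

Now read the two sides against each other. Two bonds form, C6-C1 and N2-C5. C6-N9 drops to a single bond, and C1-C5 drops to a single bond as well. The product as drawn holds a five-membered ring with two neighbouring nitrogens. On the product side N2 keeps the methoxycarbonyl group, N9 keeps the methyl group and C5 keeps the trifluoroacetyl group. The transition state taken in the calculation is endo, with the carbonyl of the trifluoroacetyl group s-cis to the C1-C5 double bond.

The bond orders are of Wiberg's kind, in the IAO basis. Energies are given in electronic energy at B3LYP-D3(BJ)/def2-SVP in the gas phase and a barrier is counted from the complex of the two partners, unless something else is named.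

The pairs to watch on the path are C6 with C1 and N2 with C5. The point at 25% of the stretch of the path in which the bonds change has an electronic energy at B3LYP-D3(BJ)/def2-SVP in the gas phase of 5.6 kcal/mol above the complex of the two partners, with 2.30 Å for C6-C1 (bond order 0.25), 2.64 Å for N2-C5 (0.08).

Where does the transition state lie? 35% of the stretch of the path in which the bonds change lies before the transition state.

How high is it? The optimised saddle point gives a barrier of 6.7 kcal/mol above the complex of the two partners, in electronic energy at B3LYP-D3(BJ)/def2-SVP in the gas phase. Beside it stands a barrier of 10.2 kcal/mol above the complex of the two partners, in electronic energy at ωB97M-V/def2-TZVP//B3LYP-D3(BJ)/def2-SVP in the gas phase.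

How far have the bond changes come at this transition state? Judged by how far the bond changes have come at the transition state, 30% on average (under 40% early, over 60% late), the transition state is early; the per cent of the stretch says where it lies on the way, which is another measure.

Which of the two new bonds has come further there? At the transition state, C6-C1 is further along than N2-C5.

And do C6-C1 and N2-C5 change together or one after the other? Along the path C6-C1 changes before N2-C5. C6-C1 has made half of its change by 38% of the stretch of the path in which the bonds change, and N2-C5 has made half of its change by 75% of that stretch. The path runs in two stages through a single transition state, with no minimum between them.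

Next, N2 and C5 again, beside C6 and C1. The point at 97% of the stretch of the path in which the bonds change has an electronic energy at B3LYP-D3(BJ)/def2-SVP in the gas phase of 15.3 kcal/mol below the complex of the two partners, with 1.56 Å for C6-C1 (bond order 0.97), 1.61 Å for N2-C5 (0.82).

The path goes on beyond the point at 97% of that stretch: the energy there is still 15.3 kcal/mol above the minimum at the product end of the path. The calculation gives a reaction energy that comes to -30.6 kcal/mol between the minima at the two ends of the path, in electronic energy at B3LYP-D3(BJ)/def2-SVP in the gas phase.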